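For the step `CS[C@]1(C)C[C@H:8]2[N:1]=[N:4][C@@H:3]1[CH:6]=[N:7]2>>CS[C@]1(C)C[CH:8]=[N:7][CH:6]=[CH:3]1.[N:4]#[N:1]`, how high is the barrier at each level of theory, and what reaction energy does each level give?

Two bonds must break, C3-N4 and N1-C8, and none forms as drawn. These two bonds tie N1 and N4 to the bridgeheads C3 and C8 of the bicycle, whose other bridges are the pair C6 and N7 and a pair of carbons: a methylene group and the carbon bearing the methyl and methylthio groups. With both bonds gone, N1 and N4 leave as dinitrogen, and N4-N1, drawn double in the reactant, is drawn triple in the product. The remaining six atoms stay as a six-membered ring, in which C3-C6 rises to a double bond, C8-N7 rises to a double bond and N7-C6 drops to a single bond. The step drawn here, read from left to right, is a retro-Diels-Alder loss of dinitrogen from the bicyclic adduct of an azine and an alkene.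

How high does the saddle point stand above the reactant, what does the whole step release, and how far do these numbers differ from level to level? The saddle point and the minima on both sides were optimised at B3LYP-D3(BJ)/def2-SVP, and every other level in this answer is a single point on those geometries. What follows is electronic energy at B3LYP-D3(BJ)/def2-SVP in the gas phase wherever nothing else is named, with each barrier counted from the reactant at its lowest located minimum. The calculation finds a 7.0 kcal/mol barrier in electronic energy above the reactant at its lowest located minimum at B3LYP-D3(BJ)/def2-SVP in the gas phase for the saddle point. The whole step comes to a reaction energy of -34.2 kcal/mol in electronic energy between the separate, relaxed molecules of the two sides at B3LYP-D3(BJ)/def2-SVP in the gas phase.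

The first two single points share a functional and differ in basis set. The first of the pair assigns the step an 8.8 kcal/mol barrier in electronic energy above the reactant at its lowest located minimum at M06-2X/6-311+G(d,p)//B3LYP-D3(BJ)/def2-SVP in the gas phase. Going from B3LYP-D3(BJ)/def2-SVP to M06-2X/6-311+G(d,p)//B3LYP-D3(BJ)/def2-SVP, in electronic energy in the gas phase, raises the barrier, counted from the reactant at its lowest located minimum, by 1.9 kcal/mol. Its reaction energy is a reaction energy of -38.0 kcal/mol in electronic energy between the separate, relaxed molecules of the two sides at M06-2X/6-311+G(d,p)//B3LYP-D3(BJ)/def2-SVP in the gas phase. The second of the pair yields an 8.8 kcal/mol barrier in electronic energy above the reactant at its lowest located minimum at M06-2X/def2-TZVP//B3LYP-D3(BJ)/def2-SVP in the gas phase. Going from B3LYP-D3(BJ)/def2-SVP to M06-2X/def2-TZVP//B3LYP-D3(BJ)/def2-SVP, in electronic energy in the gas phase, raises the barrier, counted from the reactant at its lowest located minimum, by 1.8 kcal/mol. For the whole step there stands a reaction energy of -39.4 kcal/mol in electronic energy between the separate, relaxed molecules of the two sides at M06-2X/def2-TZVP//B3LYP-D3(BJ)/def2-SVP in the gas phase.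

A third functional comes next, on that second basis set. The saddle point now lies at a 9.5 kcal/mol barrier in electronic energy above the reactant at its lowest located minimum at PBE0-D3(BJ)/def2-TZVP//B3LYP-D3(BJ)/def2-SVP in the gas phase. Going from B3LYP-D3(BJ)/def2-SVP to PBE0-D3(BJ)/def2-TZVP//B3LYP-D3(BJ)/def2-SVP, in electronic energy in the gas phase, raises the barrier, counted from the reactant at its lowest located minimum, by 2.5 kcal/mol. The step as a whole has a reaction energy of -29.8 kcal/mol in electronic energy between the separate, relaxed molecules of the two sides at PBE0-D3(BJ)/def2-TZVP//B3LYP-D3(BJ)/def2-SVP in the gas phase.

The fourth functional stands on the basis set of the geometry's own level. Its single point on the saddle point gives an 11.8 kcal/mol barrier in electronic energy above the reactant at its lowest located minimum at ωB97X-D/def2-SVP//B3LYP-D3(BJ)/def2-SVP in the gas phase. Going from B3LYP-D3(BJ)/def2-SVP to ωB97X-D/def2-SVP//B3LYP-D3(BJ)/def2-SVP, in electronic energy in the gas phase, raises the barrier, counted from the reactant at its lowest located minimum, by 4.9 kcal/mol. The step closes with a reaction energy of -32.2 kcal/mol in electronic energy between the separate, relaxed molecules of the two sides at ωB97X-D/def2-SVP//B3LYP-D3(BJ)/def2-SVP in the gas phase.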